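`c1ccc([C@@H:9]2[CH:2]=[CH:5][O:6]2)nc1`

Notes to self, reading the drawing. C9 carries the pyridine ring, attached through the ring carbon next to the pyridine nitrogen, plus one hydrogen; its other two bonds go to O6 and C2. C2 and C5 carry one hydrogen each. O6 carries no substituent at all, just its bonds to C5 and C9. So the pyridine ring is the one substituent on the reacting skeleton, and it sits directly on the carbon that holds the bond to oxygen.

The reactant is `c1ccc([C@@H:9]2[CH:2]=[CH:5][O:6]2)nc1`. It is a four-membered ring of three carbons and one oxygen, with one carbon-carbon double bond in the ring and one stereocentre. With labels, the ring runs C9, C2, C5, O6 and back to C9. The ring double bond lies between C2 and C5, which leaves O6 attached to one alkene carbon and one saturated carbon.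

The whole reaction as drawn is `c1ccc([C@@H:9]2[CH:2]=[CH:5][O:6]2)nc1>>c1ccc(/[CH:9]=[CH:2]\[CH:5]=[O:6])nc1`. O6-C9 breaks and the ring opens. C5-C2 drops to a single bond, C2-C9 rises to a double bond, and O6-C5 rises to a double bond. The four atoms stay connected in the same sequence, O6, C5, C2, C9, now as an open chain.

The product is `c1ccc(/[CH:9]=[CH:2]\[CH:5]=[O:6])nc1`, an isomer of the reactant. C5 and O6 are now an aldehyde group, and C5 keeps its hydrogen. C2 keeps its hydrogen too and links the aldehyde group to C9. The pyridine ring stays on C9, at the opposite end of the chain from O6, and keeps all its own bonds. The stereocentre at C9 is gone. Across the new double bond, the pyridine ring and the aldehyde group are drawn cis.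

For this reaction's class there is a card, counted over 30 reactions that we computed ourselves; as drawn, each is a four-electron ring opening of a 2H-oxete, and each has a path that joins its two ends; all of them are computed here along the path that forms the new stereogenic double bond in the (Z) form, and have an aryl or hetaryl group as their varied group. Energies are electronic energies at ωB97M-V/def2-TZVP//B3LYP-D3(BJ)/def2-SVP in the gas phase; a barrier counts from the minimum at the reactant end of the path. The card's barriers have a median of 29.4 kcal/mol; eight of ten lie between 26.4 kcal/mol and 31.3 kcal/mol. How far such an estimate carries, the members show: left out in turn and given the median of the others, they are missed by 1.8 kcal/mol on the mean; for 53% of them the estimate lies within two kcal/mol. Made without this reaction, the estimate is 29.3 kcal/mol. The barrier from the calculation itself is 29.5 kcal/mol. Among the card's barriers this one lies inside the span that holds eight of ten. The estimate is 0.2 kcal/mol too low; this miss is smaller than the card's mean error, 1.8 kcal/mol. At the saddle point, O6-C9 measures 2.04 Å to 2.08 Å in eight of ten of the card's reactions, 2.06 Å by the card's estimate and 2.03 Å in the calculation. The saddle point is central, judged by how far the bond changes have come.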